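How do I read this step from its structures, and how high is its barrier?

Start with what sits on the reacting atoms in the reaction as drawn: `CCOC(=O)c1ccc[c:4]([O:8][C:5](SC)=[S:9])c1>>CCOC(=O)c1ccc[c:4]([S:9][C:5](SC)=[O:8])c1`. The step drawn here, read from left to right, is a 1,3 shift of an aryl group from oxygen to sulfur in O-aryl thiono compounds.

In the reactant, the carbon C4 belongs to a benzene ring and carries O8 as its one substituent. Both ring neighbours of C4 carry hydrogen, and the ethyl ester group stands on the next ring carbon along, meta to C4. O8 bridges the ring and C5 through two single bonds. C5 carries no hydrogen: its three neighbours are O8, S9 and the sulfur of a methylsulfanyl group. S9 is joined to C5 by a double bond and to no other atom. The molecule has no formal charge anywhere, and neither does the product. Four labelled atoms make up the reacting set: C4, O8, C5 and S9. In the product, the C4-S9 bond is new and the C4-O8 bond is lost, which puts S9 between the ring and C5. The O8-C5 bond rises to a double bond, the C5-S9 bond drops to a single bond, and O8 now bears C5 alone.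

Gas phase, electronic energies, barriers from the reactant at its lowest located minimum; the geometries come from B3LYP-D3(BJ)/def2-SVP. The barrier of this step: 40.1 kcal/mol at B3LYP-D3(BJ)/def2-SVP; 37.8 kcal/mol at B3LYP-D3(BJ)/def2-TZVP; the move, -2.3 kcal/mol. The moves of 253 steps computed alike in its class have the median -2.3 kcal/mol; eight of ten moves range from -2.5 kcal/mol to -1.9 kcal/mol: this step lies inside that span. For a next step computed alike expect the barrier at B3LYP-D3(BJ)/def2-TZVP within 0.4 kcal/mol of its barrier at B3LYP-D3(BJ)/def2-SVP plus the class's median: in the class itself that held for eight of ten or more of the steps. If nothing is added, this step's barrier at B3LYP-D3(BJ)/def2-SVP is 2.3 kcal/mol off the one at B3LYP-D3(BJ)/def2-TZVP; the median puts the sum at 37.8 kcal/mol, a distance of 0.0 kcal/mol: within the allowance. This step is itself among the 253 steps counted.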